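`C[C:1](=[S:7])[O:6][c:9]1ccccc1[N+](=O)[O-]`

I start with what both reactions share. A carbon, C1, carries a methyl group, a double bond to sulfur S7 and a single bond to oxygen O6. O6 is bound to C9, a carbon of a benzene ring. Both reactions do one thing: sulfur takes the place of oxygen on that ring carbon.

I write the nitro member out: `C[C:1](=[S:7])[O:6][c:9]1ccccc1[N+](=O)[O-]>>C[C:1]([S:7][c:9]1ccccc1[N+](=O)[O-])=[O:6]`. The phenoxy member beside it: `C[C:1](=[S:7])[O:6][c:9]1ccccc1Oc1ccccc1>>C[C:1]([S:7][c:9]1ccccc1Oc1ccccc1)=[O:6]`.

I read the bonds off the drawing. C9-S7 forms. C9-O6 breaks. O6-C1 rises to a double bond. C1-S7 drops to a single bond. All of this is identical in the two drawings.

Now the one difference. A single group sits on the ring carbon next to C9. It stands on no atom that gains or loses a bond, but it is the direct neighbour of one. In one member this group is a nitro group, bound through its nitrogen, with a formal plus on nitrogen and a formal minus on one oxygen. In the other it is a phenoxy group, an oxygen that leads to a second benzene ring.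

So my questions are clear. What does the swap do to the barrier? Which of the two bonds at C9 differs between the members? How evenly do the bonds change? Where does the step end?

Energies come now. The level is ωB97M-V/def2-TZVP//B3LYP-D3(BJ)/def2-SVP in the gas phase, the energies are given in electronic energy and a barrier is counted from the reactant at its lowest located minimum, unless something else is named. I take the barrier. From the phenoxy member to the nitro member the barrier in electronic energy above the reactant at its lowest located minimum at ωB97M-V/def2-TZVP//B3LYP-D3(BJ)/def2-SVP in the gas phase goes down by 6.7 kcal/mol, from 44.1 kcal/mol to 37.4 kcal/mol.

Next I go to the two transition states, one bond at a time. Bond orders are Wiberg bond orders in the IAO basis, at B3LYP-D3(BJ)/def2-SVP. The group neighbours C9, and C9 is where sulfur arrives. I begin with the arriving atom. How far has C9-S7 come in each member? The share of its change in bond order that C9-S7 has made at the transition state of the phenoxy member, 53%, is smaller than that at the transition state of the nitro member, 62%.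

Then the departing oxygen. How far has C9-O6 come? The share of its change in bond order that C9-O6 has made at the transition state of the nitro member, 48%, is smaller than that at the transition state of the phenoxy member, 54%.

I set the two bonds of the phenoxy member side by side. At the transition state of the phenoxy member, C9-O6 and C9-S7 are about equally far along.

Now I take both bonds as a pair. The mean share of their change in bond order that the two forming and breaking bonds have made at the transition state of the phenoxy member, 54%, and that at the transition state of the nitro member, 55%, are about the same. How evenly do they change? The synchronicity at the transition state of the nitro member, 0.88, is smaller than that at the transition state of the phenoxy member, 0.99. And the place on the path? The transition state is central in both members.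

I move on to the end of the step. Where do the products lie? The reaction energy in electronic energy between the reactant and the product, each at its lowest located minimum at ωB97M-V/def2-TZVP//B3LYP-D3(BJ)/def2-SVP in the gas phase for the nitro member, -11.8 kcal/mol, is higher than that for the phenoxy member, -13.3 kcal/mol.

One last look at the two barriers, now on the geometries' own footing. The barrier in electronic energy above the reactant at its lowest located minimum at B3LYP-D3(BJ)/def2-SVP in the gas phase for the phenoxy member, 41.9 kcal/mol, is higher than that for the nitro member, 36.5 kcal/mol.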